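Which bonds form and which break in each of these? Take `C[C:10](O)=[O:4].N[CH:7](N)O>>C[C:10](O)([OH:4])[C:7](N)(N)O` as the first reaction and `O[CH:2]=[O:9].C/[N:1]=[CH:3]\C>>C[N:1]1[O:9][CH:2](O)[CH:3]1C` as the second, and read each drawing atom by atom, the way you will do it at the board.

Start with the first reaction and stay with it for a while. Acetic acid, `C[C:10](O)=[O:4]`, comes in on the left. Its carboxyl carbon is C10, which carries a methyl group, a hydroxyl group and O4, the oxygen joined to it by a double bond. Beside it stands `N[CH:7](N)O`. There C7 carries two amino groups, a hydroxyl group and one hydrogen, H7. You can find hydrogens on the methyl group of the acid, on its hydroxyl oxygen, on the amino nitrogens, on the hydroxyl oxygen beside C7, and at C7 itself.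

What has changed across the arrow? C7-C10 forms, a new carbon-carbon bond that joins the carboxyl carbon to the carbon with the amino groups. C7-H7 breaks. H7-O4 forms, and C10-O4 drops to a single bond. Read the hydrogen's path for yourself: H7 has left a carbon for an oxygen, and O4 is now the oxygen of a hydroxyl group. In `C[C:10](O)([OH:4])[C:7](N)(N)O`, C10 carries its methyl group, two hydroxyl groups and C7, while C7 keeps its amino groups and its hydroxyl group. You see an open chain here, with no ring in it.

Turn now to the second reaction. Formic acid, `O[CH:2]=[O:9]`, has C2 as its carboxyl carbon, with a hydrogen of its own, a hydroxyl group and O9, joined to it by a double bond. Beside it stands the imine `C/[N:1]=[CH:3]\C`. N1 and C3 share a double bond there, N1 carries a methyl group, and C3 carries a methyl group and a hydrogen. Now the bonds. C3-C2 forms, a new carbon-carbon bond, and N1-O9 forms, a new nitrogen-oxygen bond. C3-N1 drops to a single bond, and C2-O9 drops to a single bond. Nothing breaks outright in this drawing. In `C[N:1]1[O:9][CH:2](O)[CH:3]1C` a ring of four atoms closes, and you can walk round it: N1 to O9, O9 to C2, C2 to C3, and C3 back to N1. Every hydrogen stays on the atom that carried it on the left of the arrow: on the methyl groups, on the hydroxyl oxygen, at C2 and at C3.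

Now compare what you have read. In each reaction a carboxyl carbon takes on a new carbon-carbon bond, and its double bond to oxygen drops to a single bond. In each, that oxygen ends up with a new neighbour: a hydrogen in the first reaction, a nitrogen in the second. The incoming carbon gives up a hydrogen in the first reaction and one bond of its double bond to nitrogen in the second. The drawings part in other ways too. The carboxyl carbon bears a methyl group in the first reaction and a hydrogen in the second. Amino groups stand in the first reaction, an imine nitrogen in the second, and the second product holds a ring where the first is an open chain.

Hold the two drawings next to each other: one or more of the bonds that form or break in the first reaction end at a hydrogen atom, in the second reaction none does; both start from two molecules and end as one; the two are paired because their electronic barriers lie within 5.0 kcal/mol, their heavy atoms within three, they share no molecule and are not of one class.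

Both drawings stay in view from here on, each with its carboxyl carbon and its new carbon-carbon bond.

All barriers here stand at ωB97M-V/def2-TZVP on geometries from B3LYP-D3(BJ)/def2-SVP in the gas phase; each barrier is counted from the separated molecules. A frequency calculation at B3LYP-D3(BJ)/def2-SVP gives the zero-point and thermal terms; the temperature is 298.15 K.

The barrier of the first reaction, kind by kind, in kcal/mol: 79.6 (electronic energy), 76.5 (with zero-point energy), 76.1 (enthalpy), 89.2 (free energy, harmonic, 1 atm), 87.4 (free energy, low modes after Grimme, 1 M).

The barrier of the second reaction, kind by kind, in kcal/mol: 80.0 (electronic energy), 80.9 (with zero-point energy), 79.8 (enthalpy), 94.0 (free energy, harmonic, 1 atm), 91.9 (free energy, low modes after Grimme, 1 M).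

From 1 atm to 1 M both free-energy barriers fall by 1.9 kcal/mol at 298.15 K (RT ln 24.46): in each reaction two molecules become one saddle point. The low modes' treatment after Grimme moves the first reaction's barrier by about 0.0 and the second's by about -0.1 kcal/mol in the last step, apart from the standard state.

The two barriers, within 1.0 kcal/mol of each other in electronic energy, lie 4.5 kcal/mol apart in free energy (low modes after Grimme, 1 M), the second reaction's the higher. Zero-point energy gives -4.0, the step to enthalpy +0.7, the step to free energy -1.1 and the last step +0.3 kcal/mol to the first reaction's barrier less the second's: in sum -4.1 kcal/mol, from -0.4 kcal/mol in electronic energy to -4.5 kcal/mol in free energy (low modes after Grimme, 1 M); a plus raises the first reaction's barrier against the second's. No other step moves the gap as far as zero-point energy does; in 57 of every 100 pairs of this kind (a hydrogen at the changing bonds in one reaction alone; both from two molecules to one) chosen as this one is, computed alike, in which one step leads at all, the same step leads; the parts of zero-point energy and of the step to enthalpy have opposite signs. Zero-point energy shifts the first reaction's barrier by -3.1 and the second reaction's by +0.9 kcal/mol; the lower of the two steps is the first reaction's.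

Look back at the reactant that carries the amino groups: C7-H7, the bond that breaks, sits on the carbon that holds those amino groups and the hydroxyl group.

As drawn, the first reaction starts with ten bonds to hydrogen, the second with nine. The first reaction has ten modes above 2,500 cm-1 in the two separate molecules and nine at the saddle point; the second has nine and nine; in both the first count equals the number of bonds to hydrogen atoms; in the first reaction one bond to hydrogen breaks, C7-H7, and one such mode is missing at the saddle point; in the second reaction none breaks and none is missing. The modes above 2,500 cm-1 move the first reaction's barrier by -4.4 and the second's by +0.1 kcal/mol: the first reaction's part is the lower; all other modes together move the first's by +1.3 and the second's by +0.8 kcal/mol. In this pair, as in 67 of 100 of its kind, the lower zero-point step is that of the reaction with a hydrogen among the atoms whose bonds form or break; here every pair of the kind is counted, whichever step leads, and only the two zero-point steps are compared. Stretches of bonds to hydrogen make up the modes above 2,500 cm-1; the first reaction's saddle point has one such stretch fewer than the two separate molecules, that of the bond to hydrogen that breaks, and that stretch's zero-point energy comes off the barrier; all other modes together close again 0.5 kcal/mol of the gap of 4.5 kcal/mol that the modes above 2,500 cm-1 put between the two zero-point steps.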